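Look at what sits on the labelled carbons in `Fc1cccc([C@@H:4]2[CH:2]=[CH:3][CH2:5]2)c1>>Fc1cccc(/[CH:4]=[CH:2]/[CH:3]=[CH2:5])c1`. On the left, C4 carries one hydrogen and a phenyl ring, and that phenyl ring bears a fluorine meta to the point of attachment. Next to C4 stand C5, a bare methylene, and C2, which carries one hydrogen and shares a double bond with C3, which also carries one hydrogen.

What holds these atoms in place? The left-hand structure is a cyclobutene: a ring of four carbons with one double bond. You can see at once that the fluorophenyl group is the only substituent on that ring. C4 is drawn as a stereocentre, the one stereocentre in the molecule.

Now go to the right-hand side. What has become of the ring? It is gone: you have an open chain that runs C4, C2, C3, C5, with the fluorophenyl group at one end and a methylene at the other. C4 and C5 are bonded on the left and unbonded on the right, so C4-C5 breaks. Where does that bond stand in the ring? It lies across the ring from the double bond, between the substituted carbon and the methylene.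

And the double bond? Follow the drawing along the chain. C2-C3 drops to a single bond. C4-C2 rises to a double bond, and C3-C5 rises to a double bond, so one double bond on the left has become two on the right. Count the electrons that are reorganised: you have the pair in C4-C5 and the pair in the double bond at C2-C3, so four in all. The stereocentre at C4 is gone as well, and the new double bond at C4-C2 is drawn trans. The fluorine, the phenyl ring and every hydrogen keep their bonds.

So what does it cost to open this ring?

Each number in a solvent rests on single points at the gas-phase geometries, in electronic energy at B3LYP-D3(BJ)/def2-SVP, and is set against the gas phase; the barrier is counted from the minimum at the reactant end of the path; up to 0.5 kcal/mol counts as about the same. For this ring opening the calculation finds a barrier of 27.6 kcal/mol in the gas phase. In acetonitrile the conductor-like model lowers the barrier by 0.1 kcal/mol and SMD raises it by 0.4 kcal/mol: both count as about the same as in the gas phase. In toluene the conductor-like model lowers the barrier by 0.1 kcal/mol and SMD raises it by 0.5 kcal/mol: both count as about the same as in the gas phase. Acetonitrile and toluene leave the barrier about where the other does, 0.0 kcal/mol apart, both in the conductor-like model. The charges are IAO charges. The labelled atoms are C2, C3, C4 and C5, the ring carbons of the drawn reactant: C4-C5 breaks, C2-C3 drops to a single bond, C4-C2 rises to a double bond, and C3-C5 rises to a double bond. At the transition state the labelled atoms bear about as much charge, signs aside, as at the reactant end of the path. In every 100 steps computed alike whose labelled atoms bear about as much charge, signs aside, at the transition state, acetonitrile in the conductor-like model lowers the barrier in 51, raises it in 16 and leaves it about the same in 33: this step belongs to the 33 with about the same barrier; in SMD acetonitrile leaves this step's barrier about the same.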